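What do the barriers of the step `[CH:3]#[N+:8][CH2-:6].C[C:5]1=[CH:7]C1>>C[C@@:5]12C[C@@H:7]1[CH:3]=[N:8][CH2:6]2` at two levels of calculation show, where does the step stand among its class, and what is to be allowed for on a next step of that class? In `[CH:3]#[N+:8][CH2-:6]`, C3 carries one hydrogen and C6 two hydrogens, and N8 stands between them with a triple bond to C3 and a single bond to C6; N8 bears the positive formal charge and C6 the negative one. In `C[C:5]1=[CH:7]C1`, C5 carries a methyl group and C7 one hydrogen, and these two atoms share the double bond of a three-membered ring whose third member is a methylene carbon joined to both. The step drawn here, read from left to right, is a 1,3-dipolar cycloaddition of a nitrile ylide to an alkene. The three-atom chain C3, N8, C6 reacts through its two ends, and the ring alkene reacts through C5 and C7. Two bonds form: C3-C7 joins the hydrogen-bearing ring carbon to the end of the ylide that carries one hydrogen, and C6-C5 joins the methyl-bearing ring carbon to the methylene end. The ring bond C7-C5 drops to a single bond and remains in place, so the three-membered ring is kept. The product `C[C@:5]12[CH2:6][N:8]=[CH:3][C@H:7]1C2` holds a new five-membered ring of C3, N8, C6, C5 and C7, fused to the three-membered ring along C7-C5. N8 and C6 are uncharged in it as drawn. C5 now bears the methyl group and C6 besides its two ring carbons, C7 bears one hydrogen and C3, C3 keeps its hydrogen and has a double bond to N8, and C6 is a methylene carbon between N8 and C5. On geometries from B3LYP-D3(BJ)/def2-SVP throughout: electronic energies in the gas phase, with barriers from the separated molecules. Between B3LYP/def2-SVP and B3LYP-D3(BJ)/def2-SVP this step's barrier moves by -5.9 kcal/mol: from 8.8 kcal/mol to 2.9 kcal/mol. The class's own record, 104 steps computed alike: a median move of -7.1 kcal/mol, eight of ten from -8.1 kcal/mol to -6.3 kcal/mol: this step lies over the upper end of that span. A next step of this class computed alike: its barrier at B3LYP/def2-SVP plus the class's median, give or take 1.0 kcal/mol, is what to expect at B3LYP-D3(BJ)/def2-SVP: it held in eight of ten or more of these steps. On this step itself 8.8 kcal/mol with the median added gives 1.7 kcal/mol, 1.2 kcal/mol from the 2.9 kcal/mol at B3LYP-D3(BJ)/def2-SVP: outside that allowance; with nothing added the two barriers lie 5.9 kcal/mol apart; this step is one of the 104 steps counted.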